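`CC[N:1]=[N+:9]=[N-:4].CC[C:2](C)=[CH2:6]`

An ethyl group sits on N1 of the azide `CC[N:1]=[N+:9]=[N-:4]`, and it is the sole substituent on the chain of three nitrogens: N9, in the middle, carries the formal positive charge, and N4, at the other end, carries the formal negative charge and bears no group. In the alkene `CC[C:2](C)=[CH2:6]`, the two ends of the double bond differ as drawn. C2 bears a methyl group and an ethyl group and has no hydrogen, whereas C6 is a methylene end with two hydrogens. Both alkyl groups of the alkene therefore stand on one carbon, directly next to the methylene carbon. What the drawings establish is connectivity and formal charge, and this account keeps to them.

The reaction as drawn is `CC[N:1]=[N+:9]=[N-:4].CC[C:2](C)=[CH2:6]>>CC[N:1]1[N:9]=[N:4][C@@:2](C)(CC)[CH2:6]1`. The new bond N1-C6 joins the nitrogen bearing the ethyl group to the methylene end, and the new bond N4-C2 joins the unsubstituted terminal nitrogen to the carbon bearing the methyl and ethyl groups. In the same step, N1-N9 drops to a single bond and C6-C2 drops to a single bond. At the transition state, the reacting atoms form a ring of five atoms.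

The product `CC[N:1]1[N:9]=[N:4][C@@:2](C)(CC)[CH2:6]1` contains a ring of five atoms, three nitrogens and two carbons, in the sequence N1, N9, N4, C2, C6. The one double bond of this ring joins N9 to N4, the same pair of atoms that a double bond joins in the azide as drawn. The ethyl group of the azide stays on N1, now a ring nitrogen with three single bonds, and C6 is a ring methylene between N1 and C2. The methyl and ethyl groups of the alkene both stay on C2, which is also bonded to N4 and C6. These four different groups make C2 a stereocentre, and the product is drawn with one configuration at it.

A card of this reaction's class is counted over 46 reactions that we have computed ourselves, each with a path that joins its two ends; each is, as drawn, a 1,3-dipolar cycloaddition of an azide to an alkene; all of them are computed here along the path that bonds the substituted carbon of the alkene to the terminal nitrogen of the azide, and pair an azide with a 1,1-disubstituted alkene. Energies are electronic energies at ωB97M-V/def2-TZVP//B3LYP-D3(BJ)/def2-SVP in the gas phase; a barrier counts from the separated molecules. On the card the middle eight tenths of the barriers run from 15.7 kcal/mol to 22.0 kcal/mol, around a median of 19.2 kcal/mol. Tried on its own members, each left out in turn, the median of the others misses the calculated barrier by 2.5 kcal/mol on the mean; 33% of these estimates lie within two kcal/mol. Made without this reaction, the estimate is 19.2 kcal/mol. Its calculated barrier is 21.5 kcal/mol. Among the card's barriers this one lies inside the span that holds eight of ten. The estimate missed by 2.3 kcal/mol, too low; that is about as large as the card's mean error of 2.5 kcal/mol. At the saddle point, N1-C6: between 2.02 Å and 2.18 Å in eight of ten of the card's reactions, 2.12 Å by the card's estimate, 2.16 Å in the calculation; N4-C2: between 2.14 Å and 2.28 Å in eight of ten of the card's reactions, 2.19 Å by the card's estimate, 2.18 Å in the calculation. By how far its bonds have changed, this is an early transition state.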